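You start at the reactant end of the path, with every bond still as drawn on the left of this reaction: `C[N:9]=[N+:2]=[N-:4].Fc1cccc(C[C:7]#[CH:1])c1>>C[n:9]1[n:2][n:4][c:7](Cc2cccc(F)c2)[cH:1]1`.

The step drawn here, read from left to right, is a 1,3-dipolar cycloaddition of an azide to an alkyne.

Look at the left side with me. The azide `C[N:9]=[N+:2]=[N-:4]` is a chain of three nitrogens. N9 carries the methyl group and is double-bonded to N2; N2 carries a formal positive charge and is double-bonded to N4; and N4 carries a formal negative charge. The alkyne `Fc1cccc(C[C:7]#[CH:1])c1` has its triple bond between C7 and C1. C1 is the terminal carbon and bears one hydrogen. C7 bears a methylene group, and that methylene links to a benzene ring with a fluorine in the meta position.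

Now turn to the right side. The product `C[n:9]1[n:2][n:4][c:7](Cc2cccc(F)c2)[cH:1]1` holds a new ring of five atoms, three nitrogens and two carbons. Walk round it and you read N9, N2, N4, C7, C1, and back to N9. So two bonds must form: N9-C1 joins the methylated nitrogen to the terminal carbon, and N4-C7 joins the other end of the azide chain to the inner alkyne carbon. You will also see that N9-N2, N2-N4 and C1-C7 now lie inside the ring. The methyl group stays on N9, the methylene stays on C7, and the hydrogen stays on C1.

Now walk the path with me. For all the numbers that come, unless something else is named, barriers are counted from the complex of the two partners and given in electronic energy, in the gas phase, at B3LYP-D3(BJ)/def2-SVP, and bond orders are Wiberg bond orders in the IAO basis.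

Keep your eye on the gap between N9 and C1 and the gap between N4 and C7. In the calculation, at 24% of the stretch of the path in which the bonds change, the electronic energy at B3LYP-D3(BJ)/def2-SVP in the gas phase is 18.3 kcal/mol above the complex of the two partners, with N9-C1 at 2.23 Å (bond order 0.22), N4-C7 at 2.28 Å (0.21).

Where does the transition state lie? The transition state lies at 30% of the stretch of the path in which the bonds change.

How high does it stand? The calculation gives a barrier of 18.8 kcal/mol above the complex of the two partners, in electronic energy at B3LYP-D3(BJ)/def2-SVP in the gas phase. Beside it stands a barrier of 22.9 kcal/mol above the complex of the two partners, in electronic energy at ωB97M-V/def2-TZVP//B3LYP-D3(BJ)/def2-SVP in the gas phase.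

How far have the two forming bonds come at that saddle point? At the transition state the two forming bonds stand, on average, at 22% of their change in bond order; under 40% counts as early and over 60% as late, so it is early; the per cent of the stretch measures something else, the place on the way.

Which of the two has come further there? At the transition state, N9-C1 and N4-C7 are about equally far along.

And over the whole path, do the two bonds change together or one after the other? Along the path N9-C1 and N4-C7 change together.

Where is each of them half changed? N9-C1 is half changed at 54% of the stretch of the path in which the bonds change, and N4-C7 is half changed at 56% of that stretch.

Go on along the path and look again at N9-C1 and N4-C7. At 98% of the stretch of the path in which the bonds change, the electronic energy at B3LYP-D3(BJ)/def2-SVP in the gas phase is 50.6 kcal/mol below the complex of the two partners, with N9-C1 at 1.44 Å (bond order 1.18), N4-C7 at 1.42 Å (1.25).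

The point at 98% of that stretch is not the path's end: its energy stands 20.8 kcal/mol above the minimum at the product end of the path. For the step as drawn, the calculation gives a reaction energy of -71.4 kcal/mol between the minima at the two ends of the path, in electronic energy at B3LYP-D3(BJ)/def2-SVP in the gas phase.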